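Study notes on one step: `CC[C:6](=[O:8])/[CH:4]=[C:9](/C)[O:3][C:2](=O)C1OCCO1>>CC/[C:6]([O:8][C:2](=O)C1OCCO1)=[CH:4]/[C:9](C)=[O:3]`.

Start with the groups on the reacting atoms. C2 is a carbonyl carbon that bears a dioxolane ring, and on the left it is tied to O3. O3 sits on C9, which also carries a methyl group and a double bond to C4. C4 has one hydrogen and links on to C6. C6 carries an ethyl group and the ketone oxygen O8. On the right, O8 holds C2, and O3 is the ketone oxygen on the methyl-bearing C9.

The step drawn here, read from left to right, is a 1,5-shift of an acyl group between the two oxygens of an enol ester of a 1,3-dicarbonyl compound.

Comparing the two sides, O8-C2 forms and O3-C2 breaks. Along the chain, C6-C4 rises to a double bond and C9-O3 rises to a double bond, while O8-C6 drops to a single bond and C4-C9 drops to a single bond.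

From these structures one would expect O8 to attack C2 while the bond to O3 loosens. The forecaster reasoned that the ester carbonyl would activate C2 and that the chain would hold O8 within reach. O8 should be a nucleophile of moderate strength. The forecaster reasoned that a tetrahedral C2 between two oxygens would cost energy and that the conjugation would be partly interrupted. For the overall energy, the forecaster reasoned that the two sides would differ only in which carbon holds the ketone carbonyl. It expected an ethyl group to stabilise a ketone carbonyl a little more than a methyl group, which would leave the product slightly above the reactant.

Energies now: what follows is electronic energy at ωB97M-V/def2-TZVP on geometries from B3LYP-D3(BJ)/def2-SVP in the gas phase wherever nothing else is named, with each barrier counted from the reactant at its lowest located minimum. The step costs an 11.8 kcal/mol barrier in electronic energy above the reactant at its lowest located minimum at ωB97M-V/def2-TZVP//B3LYP-D3(BJ)/def2-SVP in the gas phase. The blind forecast of 28.0 kcal/mol for the barrier in electronic energy above the reactant at its lowest located minimum at ωB97M-V/def2-TZVP//B3LYP-D3(BJ)/def2-SVP in the gas phase was 16.2 kcal/mol too high.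

Next, the same structures under other functionals and basis sets. With the saddle point and the minima on both sides kept as optimised at B3LYP-D3(BJ)/def2-SVP, the barrier in electronic energy above the reactant at its lowest located minimum in the gas phase comes to 11.4 kcal/mol at B3LYP-D3(BJ)/def2-SVP, 10.8 kcal/mol at B3LYP-D3(BJ)/def2-TZVP, 13.8 kcal/mol at M06-2X/6-31G(d), 12.4 kcal/mol at ωB97X-D/6-311+G(d,p) and 11.8 kcal/mol at ωB97M-V/def2-TZVP. Now each shift on its own. Going from B3LYP-D3(BJ)/def2-SVP to B3LYP-D3(BJ)/def2-TZVP//B3LYP-D3(BJ)/def2-SVP, in electronic energy in the gas phase, moves the barrier, counted from the reactant at its lowest located minimum, by 0.6 kcal/mol, which counts as about the same. Changing the functional as well, going from B3LYP-D3(BJ)/def2-SVP to M06-2X/6-31G(d)//B3LYP-D3(BJ)/def2-SVP, in electronic energy in the gas phase, raises the barrier, counted from the reactant at its lowest located minimum, by 2.4 kcal/mol. With the remaining combination, going from B3LYP-D3(BJ)/def2-SVP to ωB97X-D/6-311+G(d,p)//B3LYP-D3(BJ)/def2-SVP, in electronic energy in the gas phase, moves the barrier, counted from the reactant at its lowest located minimum, by 1.0 kcal/mol, which counts as about the same.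

Solvent comes last, with two continuum models for each of two solvents. Going from the gas phase to a conductor-like polarizable continuum model of acetonitrile at B3LYP-D3(BJ)/def2-SVP, in electronic energy, moves the barrier, counted from the reactant at its lowest located minimum, by 0.5 kcal/mol, which counts as about the same. Swapping the model, going from the gas phase to the SMD (solvation model based on density) continuum model of acetonitrile at B3LYP-D3(BJ)/def2-SVP, in electronic energy, moves the barrier, counted from the reactant at its lowest located minimum, by 0.8 kcal/mol, which counts as about the same. Going from the gas phase to a conductor-like polarizable continuum model of toluene at B3LYP-D3(BJ)/def2-SVP, in electronic energy, moves the barrier, counted from the reactant at its lowest located minimum, by 0.2 kcal/mol, which counts as about the same. Swapping the model again, going from the gas phase to the SMD (solvation model based on density) continuum model of toluene at B3LYP-D3(BJ)/def2-SVP, in electronic energy, moves the barrier, counted from the reactant at its lowest located minimum, by 0.6 kcal/mol, which counts as about the same.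

That leaves where the step leads. The path ends at a reaction energy of 0.2 kcal/mol in electronic energy between the minima at the two ends of the path at ωB97M-V/def2-TZVP//B3LYP-D3(BJ)/def2-SVP in the gas phase. The geometry's own method has a reaction energy of 0.4 kcal/mol in electronic energy between the minima at the two ends of the path at B3LYP-D3(BJ)/def2-SVP in the gas phase. The separate molecules have a reaction energy of 0.5 kcal/mol in electronic energy between the separate, relaxed molecules of the two sides at ωB97M-V/def2-TZVP//B3LYP-D3(BJ)/def2-SVP in the gas phase. The blind forecast of 0.7 kcal/mol for the reaction energy in electronic energy between the separate, relaxed molecules of the two sides at ωB97M-V/def2-TZVP//B3LYP-D3(BJ)/def2-SVP in the gas phase was 0.2 kcal/mol too high, which counts as a hit.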